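On the left of `C[SiH:7](C)[C:2](c1cccc(Cl)c1)=[O:8]>>C[SiH:7](C)[O:8][C:2]c1cccc(Cl)c1`, C2 is a carbonyl carbon: it is double-bonded to O8, singly bonded to Si7, and joined to a benzene ring that carries chlorine at a meta position. Si7 bears two methyl groups and one hydrogen. O8 is bonded to C2 alone.

The step drawn here, read from left to right, is a 1,2-shift of silicon from carbon to oxygen in an acylsilane.

Which bonds change, and between which atoms? Si7-C2 breaks and Si7-O8 forms, with silicon passing between two atoms that are bonded to each other. C2-O8 drops to a single bond.

What is new in the product? O8 now bridges Si7 and C2, which gives a silicon-oxygen-carbon link in place of the carbonyl group. C2 starts with four drawn bonds, counting the double bond twice, and ends with two, one to O8 and one to the benzene ring. That two-bonded carbon makes the product a siloxycarbene, drawn with no formal charge.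

Both barriers are electronic energies in the gas phase, counted from the reactant at its lowest located minimum, on geometries from B3LYP-D3(BJ)/def2-SVP.

Between B3LYP-D3(BJ)/def2-SVP and B3LYP-D3(BJ)/def2-TZVP this step's barrier moves by -3.6 kcal/mol: from 36.5 kcal/mol to 32.9 kcal/mol.

Among the 87 steps of its class computed alike the median move is -3.6 kcal/mol; between -4.1 kcal/mol and -3.2 kcal/mol lie eight of ten: this step lies inside that span.

What carries over to a next step computed alike is the barrier at B3LYP-D3(BJ)/def2-SVP plus the class's median, with an allowance of 0.5 kcal/mol, as an estimate of the barrier at B3LYP-D3(BJ)/def2-TZVP: the sum lay that near in eight of ten or more of the steps counted.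

On this step itself the barrier at B3LYP-D3(BJ)/def2-SVP lies 3.6 kcal/mol from the one at B3LYP-D3(BJ)/def2-TZVP; the median added brings it to 32.9 kcal/mol, 0.0 kcal/mol away: within the allowance.

This step is one of the 87 steps counted.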